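I read `N[C:9](N)=[CH2:7].C=[C:2](C)[NH2:8]>>C=[C:2](C)[CH2:7][C:9](N)(N)[NH2:8]` and list the bonds: C2-C7 forms, N8-C9 forms, C2-N8 breaks. C9-C7 drops to a single bond. The labelled atoms are C2, C7, C9 and N8, and every bond I listed runs between them.

Now I check each carbon. C9 starts with two amino groups and a double bond to the methylene carbon C7. C2 starts with a methyl group, a methylene end and the nitrogen N8. On the product side, C9 keeps both of its amino groups and also carries N8. C2 keeps its methyl group and its methylene end. Its third partner is now C7, where it was N8. So the nitrogen changes carbons, and the two molecules end up as one.

What does the calculation find between the two sides? At the saddle point the reacting atoms form a ring of four atoms. That saddle point and the minima on both sides were optimised at B3LYP-D3(BJ)/def2-SVP. This is the geometry's own level. Every other level here is a single point on those geometries.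

Two things are open for me. How high is the barrier of this step? And how far apart do the numbers stand from level to level? For both I need the calculation.

Barriers are counted from the separated molecules; unless something else is named they are given in electronic energy, in the gas phase, at B3LYP-D3(BJ)/def2-SVP.

I take the shifts before the barriers. I begin with the single point that keeps the basis set of the geometry's own level. Set against B3LYP-D3(BJ)/def2-SVP, B3LYP/def2-SVP//B3LYP-D3(BJ)/def2-SVP raises the barrier, counted from the separated molecules, by 7.2 kcal/mol, both in electronic energy in the gas phase. Now comes a level with another functional and another basis set. Set against B3LYP-D3(BJ)/def2-SVP, M06-2X/def2-TZVP//B3LYP-D3(BJ)/def2-SVP raises the barrier, counted from the separated molecules, by 5.5 kcal/mol, both in electronic energy in the gas phase. One further level shares that basis set. Set against B3LYP-D3(BJ)/def2-SVP, ωB97M-V/def2-TZVP//B3LYP-D3(BJ)/def2-SVP raises the barrier, counted from the separated molecules, by 2.7 kcal/mol, both in electronic energy in the gas phase.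

Now I write down the barriers themselves, in the same order. I start at the geometry's own level, where the step has a barrier in electronic energy above the separated molecules at B3LYP-D3(BJ)/def2-SVP in the gas phase that comes to 56.7 kcal/mol. The single point with the same basis set gives a barrier in electronic energy above the separated molecules at B3LYP/def2-SVP//B3LYP-D3(BJ)/def2-SVP in the gas phase that comes to 63.9 kcal/mol. The next single point gives a barrier in electronic energy above the separated molecules at M06-2X/def2-TZVP//B3LYP-D3(BJ)/def2-SVP in the gas phase that comes to 62.2 kcal/mol. The last one gives a barrier in electronic energy above the separated molecules at ωB97M-V/def2-TZVP//B3LYP-D3(BJ)/def2-SVP in the gas phase that comes to 59.3 kcal/mol.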